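Looking at `N[C:8](N)([OH:1])[C:3](O)(O)[NH2:9]` and `N[C:8](N)([NH2:9])[C:3](O)(O)[OH:1]` side by side on the board, the forecaster thought at once of a swap between neighbours. We can read the same thing off the drawing. C8 and C3 are joined to each other. C8 carries two amino groups and the hydroxyl O1, and C3 carries two hydroxyl groups and the amino group N9. In the product the hydroxyl O1 stands on C3 and the amino group N9 stands on C8. Four bonds are involved: C8-N9 forms, C3-O1 forms, C8-O1 breaks, C3-N9 breaks. The reacting atoms C8, O1, C3 and N9 make a ring of four atoms at the transition state.

Let us follow the forecaster's line of thought a little. The forecaster pictured both migrating groups bridging the carbon-carbon bond in a single event. It reasoned that all the partial bonds in such an arrangement would be long and weak. The forecaster judged the two sides of the reaction to be close in energy, and it reasoned that a balanced, symmetric exchange should have a central transition state. For nitrogen the forecaster argued from its size and polarisability as a bridging atom; it expected the two partial bonds to N9 to be of similar length. The bond to the carbon that N9 is leaving should be slightly the shorter of the two, in the forecaster's view. On the energy, the forecaster expected a costly four-centre exchange of saturated groups. It thought that lone pairs on the groups that stay put could ease the cost somewhat.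

Now we go to the optimised structures, beginning with geometry. We take nitrogen's old bond as our starting question. The amino group starts from a C3-N9 distance of 1.44 Å at the reactant end of the path, and the saddle point shows a C3-N9 distance of 2.06 Å at the transition state. For this breaking bond, the forecast of 2.00 Å for C3-N9 came out 0.06 Å too short, which counts as a hit. Next we ask where N9 stands with respect to its new carbon. The calculation locates a C8-N9 distance of 2.58 Å, against a C8-N9 distance of 1.47 Å at the product end of the path. The blind forecast of 2.06 Å for C8-N9 at the transition state came out 0.52 Å too short.

The oxygen side deserves a look as well. The hydroxyl begins with a C8-O1 distance of 1.42 Å at the reactant end of the path, and at the saddle point C8-O1 at the transition state, 2.04 Å, is longer than C3-O1, 1.83 Å.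

Distances are one measure; we also want to know how much bonding remains in each contact. A word on definitions: by bond order is meant the Wiberg bond order in the IAO basis, by charge the IAO charge, at B3LYP-D3(BJ)/def2-SVP. For the two new bonds, the bond order of C3-O1 at the transition state, 0.44, is larger than that of C8-N9, 0.06. For the two old ones, the bond order of C3-N9 at the transition state, 0.38, is larger than that of C8-O1, 0.22. Expressed as progress, C8-N9 has covered 3% of the way to its product bond order at the transition state, while C8-O1 has covered 79% of the way to its product bond order. The sequence can be stated for the nitrogen: along the path C3-N9 changes before C8-N9. Even so, along the path the bonds change in one stage. We can follow the migrating nitrogen's charge too: it goes from -0.58 e on N9 at the reactant end of the path to -0.85 e on N9 at the transition state. Pooling the bonds, on average the four forming and breaking bonds stand at 47% of their change in bond order. On the position of the saddle point, the blind forecast that the transition state would be central holds: this is a central transition state.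

That leaves the energies, and we fix the convention before quoting any: unless something else is named, an energy here is an electronic energy at ωB97M-V/def2-TZVP on geometries from B3LYP-D3(BJ)/def2-SVP in the gas phase, and a barrier is counted from the minimum at the reactant end of the path. The two minima are separated by a reaction energy in electronic energy between the minima at the two ends of the path at ωB97M-V/def2-TZVP//B3LYP-D3(BJ)/def2-SVP in the gas phase that comes to 0.3 kcal/mol. For the climb to the four-membered saddle point we obtain a barrier in electronic energy above the minimum at the reactant end of the path at ωB97M-V/def2-TZVP//B3LYP-D3(BJ)/def2-SVP in the gas phase that comes to 88.6 kcal/mol. Set beside that number, the blind forecast of 52.0 kcal/mol for the barrier in electronic energy above the minimum at the reactant end of the path at ωB97M-V/def2-TZVP//B3LYP-D3(BJ)/def2-SVP in the gas phase came out 36.6 kcal/mol too low.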